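`N[c:4]1[c:9](N)[c:7](O)[nH][cH:8]1`

Amino groups sit on C4 and C9 and a hydroxyl group on C7 in the reaction `N[c:4]1[c:9](N)[c:7](O)[nH][cH:8]1>>N[C:4]1=[C:9](N)[C:7]2(O)N[CH:8]12`. In this step, as in every member of its class, a carbon-carbon bond forms, an aromatic carbon-carbon bond becomes a double bond, two aromatic carbon-carbon bonds become single bonds and two aromatic carbon-nitrogen bonds become single bonds; the members are steps that start from one molecule, all from two public data sets and recomputed here. Of a structure only the changing bonds, and which of them have an atom in common, decide on membership; 9 non-hydrogen atoms is the largest member's size.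

What does the reactant look like around these atoms? It is a five-membered aromatic ring with one nitrogen, and that nitrogen carries a hydrogen. The ring runs from C4 to C9 to C7, on to the nitrogen, to C8 and back to C4. C8 carries a hydrogen and no other group. The nitrogen stands between C7 and C8.

Which bonds change between the labelled atoms? C7-C8 forms across the ring, and it is the one new bond. C7-C9 drops to a single bond. C4-C8 drops to a single bond. C9-C4 rises to a double bond.

What is new in the product? The product `N[C:4]1=[C:9](N)[C:7]2(O)N[CH:8]12` has two fused rings. C4, C9, C7 and C8 make up a four-membered carbon ring that holds the double bond, and C7, C8 and the nitrogen make up a three-membered ring, the two rings sharing the new bond C7-C8. C7 now bears the hydroxyl group, the nitrogen, C8 and C9, all by single bonds. C8 now bears its hydrogen, the nitrogen, C7 and C4.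

Both barriers are electronic energies in the gas phase, counted from the minimum at the reactant end of the path, on geometries from B3LYP-D3(BJ)/def2-SVP. This step's barrier is 83.3 kcal/mol at B3LYP-D3(BJ)/def2-SVP and 80.6 kcal/mol at ωB97M-V/def2-TZVP: it moves by -2.7 kcal/mol. That move has a median of -2.7 kcal/mol in its class (60 steps computed alike) and runs from -3.5 kcal/mol to -1.8 kcal/mol in eight of ten: this step lies inside that span. Take the barrier at B3LYP-D3(BJ)/def2-SVP of a next step computed alike and add the median of its class; the barrier at ωB97M-V/def2-TZVP should lie within 0.9 kcal/mol of that: of the steps counted, eight of ten or more bear that out. This step itself: 83.3 kcal/mol at B3LYP-D3(BJ)/def2-SVP against 80.6 kcal/mol at ωB97M-V/def2-TZVP, 2.7 kcal/mol apart; with the median added 80.6 kcal/mol, 0.0 kcal/mol apart: within the allowance. The 60 steps counted include this step.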